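Start with the bonds that have to be made, and read them off the drawing: `Brc1ccc([C:5]#[N+:1][S-:3])cc1.CC(C)(C)[C:8]#[CH:9]>>CC(C)(C)[c:8]1[c:5](-c2ccc(Br)cc2)[n:1][s:3][cH:9]1`. You need C5-C8 and S3-C9, two new bonds, and you find none that has to be broken. The step drawn here, read from left to right, is a 1,3-dipolar cycloaddition of a nitrile sulfide to an alkyne.

Take the left side. In `[S-:3][N+:1]#[C:5]c1ccc(Br)cc1` a chain of three atoms runs from C5 through N1 to S3. C5 and N1 are joined by a triple bond, N1 carries the formal plus charge, S3 carries the formal minus charge, and C5 bears the bromophenyl ring. In `[CH:9]#[C:8]C(C)(C)C` the triple bond is C8-C9, with the tert-butyl group on C8 and a hydrogen on C9. Now pair the ends of the two molecules. C5 goes to C8, the carbon with the tert-butyl group, and S3 goes to C9, the carbon with the hydrogen.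

Now read the right side. The product `CC(C)(C)[c:8]1[cH:9][s:3][n:1][c:5]1-c1ccc(Br)cc1` has a five-membered ring. Its two substituents stand on neighbouring carbons, and its nitrogen and sulfur stand side by side. C5-N1 and C8-C9 stay in place as ring bonds.

You need two conventions for the path. Bond orders are Wiberg bond orders in the IAO basis and charges are IAO charges. For the heights along the way, energies are given in electronic energy at B3LYP-D3(BJ)/def2-SVP in the gas phase, unless something else is named, and a barrier is counted from the complex of the two partners. The path runs in one stage.

Where does the transition state lie? The transition state comes at 26% of the stretch of the path in which the bonds change. And how do you class that position? Judged by how far the bond changes have come, the transition state is early.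

Put your eye on C5-C8 and S3-C9 at the saddle point. 26% into the stretch of the path in which the bonds change, the electronic energy at B3LYP-D3(BJ)/def2-SVP in the gas phase stands at 20.4 kcal/mol above the complex of the two partners; C5-C8 is 2.46 Å long (bond order 0.22), S3-C9 is 2.58 Å long (0.28). Which of these two bonds has come further there? S3-C9 and C5-C8 are about equally far along at the transition state.

How high is that saddle point? The answer is a barrier of 20.4 kcal/mol in electronic energy above the complex of the two partners at B3LYP-D3(BJ)/def2-SVP in the gas phase. A second calculation gives a barrier of 22.5 kcal/mol in electronic energy above the complex of the two partners at ωB97M-V/def2-TZVP//B3LYP-D3(BJ)/def2-SVP in the gas phase.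

Do the two bonds change together or one after the other? Along the path S3-C9 and C5-C8 change together. Where does each reach the middle of its change? S3-C9 reaches half of its change at 47% of the stretch of the path in which the bonds change, and C5-C8 reaches half of its change at 51% of that stretch.

Now return to C5-C8 and S3-C9. 74% into the stretch of the path in which the bonds change, the electronic energy at B3LYP-D3(BJ)/def2-SVP in the gas phase stands at 22.1 kcal/mol below the complex of the two partners; C5-C8 is 1.76 Å long (bond order 0.94), S3-C9 is 2.09 Å long (0.93). The point at 74% of that stretch is not the path's end: its energy stands 43.7 kcal/mol above the minimum at the product end of the path. The step has a reaction energy in electronic energy between the minima at the two ends of the path at B3LYP-D3(BJ)/def2-SVP in the gas phase that comes to -65.8 kcal/mol. On the same geometries the more reliable ωB97M-V/def2-TZVP gives this step a reaction energy of -75.0 kcal/mol.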